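The question is what barrier the step `COC(=O)[c:9]1nc[cH:5][n:6][n:8]1.CS[C:4]#[CH:3]>>COC(=O)[c:9]1nc[cH:5][cH:3][c:4]1SC.[N:6]#[N:8]` has, and what that number becomes at other levels of theory.

Two bonds have to form, C9-C4 and C5-C3, and two have to break, C9-N8 and N6-C5. The drawing shows what this does to the atoms. C9 carries the ester group and C4 carries the methylthio group, and the two become neighbours in the new ring. C4 and C3 are the two carbons of the triple bond in `C#CSC`, and both enter that ring. The six-membered ring of `COC(=O)[c:9]1nc[cH:5][n:6][n:8]1` holds three nitrogen atoms. The adjacent pair N6 and N8 leaves it as `N#N`, and the ring of `COC(=O)c1ncccc1SC` keeps the third nitrogen.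

This leaves three questions. Do all four bond changes belong to one kinetic step, or does an adduct stand on the way as a minimum? How high is the saddle point? And what does that height become at other levels?

As drawn, from left to right, this step is a Diels-Alder reaction of a triazine or pyridazine with an alkyne in which dinitrogen leaves in the same kinetic step. From the saddle point the path followed at this level leads down to the aromatic ring and dinitrogen and passes the bicyclic adduct's geometry without stopping at a minimum.

One saddle point can be quoted with several correct numbers. In this answer, energies are given in electronic energy at ωB97M-V/def2-TZVP//B3LYP-D3(BJ)/def2-SVP in the gas phase and a barrier is counted from the separated molecules, unless something else is named. On that convention the step faces a 21.2 kcal/mol barrier in electronic energy above the separated molecules at ωB97M-V/def2-TZVP//B3LYP-D3(BJ)/def2-SVP in the gas phase.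

The same geometries can be taken to other levels. One set of structures, the saddle point and the minima on both sides as optimised at B3LYP-D3(BJ)/def2-SVP, gives a barrier in electronic energy above the separated molecules in the gas phase of 13.1 kcal/mol at B3LYP-D3(BJ)/def2-SVP, 16.9 kcal/mol at B3LYP-D3(BJ)/def2-TZVP, 18.6 kcal/mol at M06-2X/6-311+G(d,p), 20.6 kcal/mol at ωB97X-D/6-311+G(d,p) and 21.2 kcal/mol at ωB97M-V/def2-TZVP.

The reference for comparison is the level of the geometry itself. For the first comparison, in electronic energy in the gas phase, the change from B3LYP-D3(BJ)/def2-SVP to B3LYP-D3(BJ)/def2-TZVP//B3LYP-D3(BJ)/def2-SVP raises the barrier, counted from the separated molecules, by 3.8 kcal/mol. For the second, in electronic energy in the gas phase, the change from B3LYP-D3(BJ)/def2-SVP to M06-2X/6-311+G(d,p)//B3LYP-D3(BJ)/def2-SVP raises the barrier, counted from the separated molecules, by 5.5 kcal/mol. For the third, in electronic energy in the gas phase, the change from B3LYP-D3(BJ)/def2-SVP to ωB97X-D/6-311+G(d,p)//B3LYP-D3(BJ)/def2-SVP raises the barrier, counted from the separated molecules, by 7.5 kcal/mol.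

Where does the step lead? The path ends at `COC(=O)c1ncccc1SC` and `N#N`. The step has a reaction energy of -94.5 kcal/mol in electronic energy between the minima at the two ends of the path at B3LYP-D3(BJ)/def2-SVP in the gas phase. The path has a reaction energy of -98.2 kcal/mol in electronic energy between the minima at the two ends of the path at ωB97M-V/def2-TZVP//B3LYP-D3(BJ)/def2-SVP in the gas phase.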